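Let us start with what the forecaster had to work with. It had the two drawn structures, the list of the bonds that change, the method and the medium. It had no energy, no distance and no bond order from the calculation. You are in the same position for the next few minutes, so look at the structures with me.

The reactant is `[H]/N=[C:8](\[N:1]=[N:3]\C)[O:7]C`. C8 carries three things: an imino nitrogen with its hydrogen, the methoxy oxygen O7, and N1. N1 is doubly bonded to N3, and N3 bears a methyl group. The product is `C[N:3]([N:1]=[C:8]=N)[O:7]C`. What has moved? The methoxy group. O7-N3 forms and C8-O7 breaks, so the oxygen leaves the carbon and ends up on the nitrogen that bears the methyl group. In the drawing N1-N3 drops to a single bond, and C8-N1 rises to a double bond. How many atoms take part in the ring of the transition state? Four: C8, N1, N3 and O7.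

Now the reasoning from the structures alone. The forecaster pictured the shift as a four-center migration of the methoxy group. The forecaster reasoned that the imino nitrogen and N1 would both push electron density into C8 while the oxygen departs. It reasoned that the methyl group should make N3 somewhat more ready to take up the oxygen. The forecaster thought that the new bond between oxygen and nitrogen would be intrinsically weak, and that the tight ring of four would keep the barrier high. From this it guessed a barrier of the size it held to be usual for uncatalysed shifts of this sort. For the geometry, the forecaster assumed that both partial bonds would be stretched well past their normal lengths. It expected the two to be alike in length in a nearly square arrangement. The forecaster concluded that breaking and making would be about equally advanced, so that the transition state should lie in the middle of the path.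

So much for the expectation. What does the calculation give? Begin with the shape of the path: the path runs in one stage. Next, the geometry at the top. On the way there the carbon-oxygen bond starts with C8-O7 measuring 1.33 Å at the reactant end of the path. The saddle point shows O7-N3 at 1.73 Å and C8-O7 at 1.67 Å at the transition state. At the other end the calculation gives O7-N3 measuring 1.43 Å at the product end of the path.

How far have the bonds changed at that point? One convention before the numbers: charges are IAO charges and bond orders are Wiberg bond orders in the IAO basis, at B3LYP-D3(BJ)/def2-SVP. The calculation gives a bond order of 0.64 for O7-N3 at the transition state and a bond order of 0.57 for C8-O7. The two bonds that stay in the ring show a bond order of 1.17 for N1-N3 and a bond order of 1.44 for C8-N1. Expressed as progress, O7-N3 has covered 68% of the way to its product bond order, and C8-O7 has covered 49% of the way to its product bond order. On the average of the two, the two forming and breaking bonds have made 58% of their change in bond order on average.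

And the oxygen itself, does it carry much charge as it travels? The calculation gives a charge of -0.31 e on O7 at the reactant end of the path and then a charge of -0.26 e on O7 at the transition state.

Now you need an energy, and with it a second convention: the level is ωB97M-V/def2-TZVP//B3LYP-D3(BJ)/def2-SVP in the gas phase and the energies are given in electronic energy, unless something else is named; a barrier is counted from the minimum at the reactant end of the path. The calculation gives a barrier of 77.3 kcal/mol in electronic energy above the minimum at the reactant end of the path at ωB97M-V/def2-TZVP//B3LYP-D3(BJ)/def2-SVP in the gas phase. For the two ends of the path it gives a reaction energy of 39.7 kcal/mol in electronic energy between the minima at the two ends of the path at ωB97M-V/def2-TZVP//B3LYP-D3(BJ)/def2-SVP in the gas phase.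

That leaves the verdicts, guess by guess. On the place of the saddle point along the path: the blind forecast that the transition state would be central holds: the transition state is central. On the new bond to nitrogen: the blind forecast of 1.90 Å for O7-N3 at the transition state came out 0.17 Å too long. On the bond to carbon: the forecast of 1.90 Å for C8-O7 came out 0.23 Å too long. On the height of the climb: the blind forecast of 40.0 kcal/mol for the barrier in electronic energy above the minimum at the reactant end of the path at ωB97M-V/def2-TZVP//B3LYP-D3(BJ)/def2-SVP in the gas phase came out 37.3 kcal/mol too low.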